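Bonds to make in `CC(=O)[N-:3]/[N+:9](C)=[N:4]/C.c1cc([C:5]#[CH:7])co1>>CC(=O)[N:3]1[N:9](C)[N:4](C)[C:5](c2ccoc2)=[CH:7]1`: N4-C5 and N3-C7, both new. Nothing is drawn as breaking outright; what gives way is multiple bonding. N4-N9 drops to a single bond, and C5-C7 is drawn triple on the left and double on the right.

Reading the left side for myself: the nitrogen chain runs N3, N9, N4. N3 carries the acetyl group and the formal negative charge, N9 carries a methyl group and the formal positive charge, and N4 carries the other methyl group. On the partner, C5 bears the furan ring and C7 is the terminal carbon with its hydrogen. N4 goes to C5 and N3 goes to C7, so the chain ends close onto the alkyne, and N3, N9, N4, C5 and C7 make a ring of five atoms in the product. The furan ring stays on C5 and the acetyl group stays on N3.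

The step drawn here, read from left to right, is a 1,3-dipolar cycloaddition of an azimine to an alkyne.

The saddle point, where the reacting atoms form a ring of five atoms, and the minima on both sides were optimised at B3LYP-D3(BJ)/def2-SVP in gas phase. Every other level here is a single point on those structures. What does a change of basis set alone do to the barrier? A change of density functional alone? Both at once? And what does the reaction energy come to at each level?

Unless something else is named, an energy here is an electronic energy at B3LYP-D3(BJ)/def2-SVP in the gas phase, and a barrier is counted from the separated molecules.

Shifts first. With the basis set changed alone, set against B3LYP-D3(BJ)/def2-SVP, B3LYP-D3(BJ)/def2-TZVP//B3LYP-D3(BJ)/def2-SVP raises the barrier, counted from the separated molecules, by 5.1 kcal/mol, both in electronic energy in the gas phase. With the density functional changed alone, set against B3LYP-D3(BJ)/def2-SVP, ωB97X-D/def2-SVP//B3LYP-D3(BJ)/def2-SVP raises the barrier, counted from the separated molecules, by 2.4 kcal/mol, both in electronic energy in the gas phase. With both changed, set against B3LYP-D3(BJ)/def2-SVP, ωB97X-D/def2-TZVP//B3LYP-D3(BJ)/def2-SVP raises the barrier, counted from the separated molecules, by 7.6 kcal/mol, both in electronic energy in the gas phase.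

Now the barriers themselves, in the same order, with the geometry's own level at the front. Keeping the structures of the saddle point and of the minima on both sides as B3LYP-D3(BJ)/def2-SVP gave them, the barrier in electronic energy above the separated molecules in the gas phase is 6.6 kcal/mol at B3LYP-D3(BJ)/def2-SVP, 11.8 kcal/mol at B3LYP-D3(BJ)/def2-TZVP, 9.1 kcal/mol at ωB97X-D/def2-SVP and 14.3 kcal/mol at ωB97X-D/def2-TZVP.

Last question, the reaction energy, again in the same order. The step comes out with a -68.5 kcal/mol reaction energy in electronic energy between the separate, relaxed molecules of the two sides at B3LYP-D3(BJ)/def2-SVP in the gas phase. Changing the basis set alone leaves it with a -58.9 kcal/mol reaction energy in electronic energy between the separate, relaxed molecules of the two sides at B3LYP-D3(BJ)/def2-TZVP//B3LYP-D3(BJ)/def2-SVP in the gas phase. Changing the density functional alone gives a -75.2 kcal/mol reaction energy in electronic energy between the separate, relaxed molecules of the two sides at ωB97X-D/def2-SVP//B3LYP-D3(BJ)/def2-SVP in the gas phase. With both changed, the step shows a -65.8 kcal/mol reaction energy in electronic energy between the separate, relaxed molecules of the two sides at ωB97X-D/def2-TZVP//B3LYP-D3(BJ)/def2-SVP in the gas phase.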